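`FC(F)(F)c1cccc(/[C:2]([CH:6]=[CH2:8])=[CH:5]/[CH:10]=[CH:4]\[CH3:11])c1`

An aryl ring carrying a trifluoromethyl group at its meta position is bonded to C2, a vinyl group made up of C6 and C8 stands on the same carbon, and a methyl group, C11, ends the chain at C4: `FC(F)(F)c1cccc(/[C:2]([CH:6]=[CH2:8])=[CH:5]/[CH:10]=[CH:4]\[CH3:11])c1>>FC(F)(F)c1cccc([C:2](=[CH:6]/[CH3:8])/[CH:5]=[CH:10]\[CH:4]=[CH2:11])c1`.

As drawn, from left to right, this step is a [1,7]-sigmatropic hydrogen shift.

The reactant is an open-chain triene with an aryl substituent. Its three carbon-carbon double bonds are C6-C8, C2-C5 and C4-C10, linked through the single bonds C2-C6 and C5-C10. C4-C10 is drawn cis, with C5 and C11 on the same side of it. Seven carbon atoms make up the path between the two reacting ends: C11, C4, C10, C5, C2, C6, C8. C11 carries three hydrogens, among them H11, and C8, a methylene end, carries two. C6, C5, C10 and C4 each carry one hydrogen, and C2 carries none, its third partner being the aryl carbon.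

The H11-C11 bond breaks and the new H11-C8 bond forms, so a single hydrogen passes between the two ends of that path. C11-C4, C10-C5 and C2-C6 each rise to a double bond. C4-C10, C5-C2 and C6-C8 each drop to a single bond. The aryl ring and its trifluoromethyl group stand outside these changes, and their bonds are drawn alike on both sides.

New in the product are a methyl group at C8, which now bears the former H11, and a methylene end at C11, which stands on C4. The new double bond between C5 and C10 is drawn cis, with C2 and C4 on the same side.

On geometries from B3LYP-D3(BJ)/def2-SVP throughout: electronic energies in the gas phase, with barriers from the reactant at its lowest located minimum.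

From M06-2X/def2-TZVP to ωB97M-V/def2-TZVP this step's barrier goes from 26.2 kcal/mol to 27.8 kcal/mol: by +1.6 kcal/mol.

Of its class 210 steps are computed alike: for them that move has a median of +1.3 kcal/mol, and eight of ten lie between +0.7 kcal/mol and +1.8 kcal/mol: this step lies inside that span.

The barrier at M06-2X/def2-TZVP with the class's median added came within 0.6 kcal/mol of the barrier at ωB97M-V/def2-TZVP in eight of ten or more of these steps: allow for as much on a next step of the class.

This step's own sum, 27.5 kcal/mol, misses its barrier at ωB97M-V/def2-TZVP by 0.3 kcal/mol: within the allowance; without the median added the miss is 1.6 kcal/mol; this step is one of the 210 steps counted.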